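`C/[CH:8]=[CH:5]/[CH2:7][SiH3:2]`

One change only: the group on C8 is methyl in `C/C=C/C[SiH3]` and phenyl in `[SiH3]C/C=C/c1ccccc1`, and everything else in the two molecules is identical. Both run the same kind of step, for methyl `C/[CH:8]=[CH:5]/[CH2:7][SiH3:2]>>C[C@H:8]([CH:5]=[CH2:7])[SiH3:2]` and for phenyl `c1ccc(/[CH:8]=[CH:5]/[CH2:7][SiH3:2])cc1>>c1ccc([C@H:8]([SiH3:2])[CH:5]=[CH2:7])cc1`. Reading the drawings: silicon leaves C7 and ends up on C8. Si2-C8 forms, Si2-C7 breaks, C5-C8 drops to a single bond, and C7-C5 rises to a double bond. C8 carries the varied group, and C8 is an atom that gains a bond.

Open points for later me: what does swapping methyl for phenyl do to the barrier? What do the two bonds at silicon look like at each transition state? How evenly do they change, and where does each step end?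

Energy convention for all of this: the level is ωB97M-V/def2-TZVP//B3LYP-D3(BJ)/def2-SVP in the gas phase and the energies are given in electronic energy, unless something else is named; a barrier is counted from the reactant at its lowest located minimum. Now the barrier, going across the pair: going from the phenyl member to the methyl member raises the barrier in electronic energy above the reactant at its lowest located minimum at ωB97M-V/def2-TZVP//B3LYP-D3(BJ)/def2-SVP in the gas phase by 1.5 kcal/mol, from 47.3 kcal/mol to 48.8 kcal/mol.

On to the transition states, and for the bond changes, the convention: the bond orders are of Wiberg's kind, in the IAO basis, at B3LYP-D3(BJ)/def2-SVP. The varied group sits on C8. The bond to look at now is Si2-C8, the new bond at that carbon, and then the mean of the two bonds at silicon. How far have they come in the two members? The two members are about the same in the mean share of their change in bond order that the two forming and breaking bonds have made and the share of its change in bond order that Si2-C8 has made, all at the transition state.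

Attention goes to what differs. The other bond at silicon is Si2-C7, the one that breaks. What share of its change has it made in each member? The share of its change in bond order that Si2-C7 has made at the transition state of the methyl member, 73%, is smaller than that at the transition state of the phenyl member, 79%. Within each member, which of the two bonds at silicon has gone further? At the transition state of the methyl member, Si2-C8 is less advanced than Si2-C7, and at the transition state of the phenyl member, Si2-C7 is further along than Si2-C8.

How evenly do the two bonds at silicon share the work? The synchronicity at the transition state of the phenyl member, 0.49, is smaller than that at the transition state of the methyl member, 0.56. Where do the saddle points sit on the path? The transition state is central in both members. And the end of the step, product against reactant? The reaction energy in electronic energy between the separate, relaxed molecules of the two sides at ωB97M-V/def2-TZVP//B3LYP-D3(BJ)/def2-SVP in the gas phase for the phenyl member, 4.4 kcal/mol, is higher than that for the methyl member, 3.0 kcal/mol.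

Last, the two barriers from the geometry's own method, to set beside the pair from the top of these notes: the barrier in electronic energy above the reactant at its lowest located minimum at B3LYP-D3(BJ)/def2-SVP in the gas phase for the methyl member, 51.0 kcal/mol, is higher than that for the phenyl member, 48.2 kcal/mol.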